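Look at the board with me: `COCc1ccc[n:2]c1.C/C=C/[CH2:4][Br:8]>>C/C=C/[CH2:4][n+:2]1cccc(COC)c1.[Br-:8]`. At first sight the forecaster thought that N2 would attack C4 from the back and would expel bromide as the bond to bromine stretched. As drawn, from left to right, this step is a Menshutkin-type alkylation of an azine at nitrogen by an alkyl halide. Partner A is `COCc1ccc[n:2]c1`, which bears N2, and partner B is `C/C=C/[CH2:4][Br:8]`, which bears C4 and Br8.

Now read the structures for yourself. Partner A is built on a six-membered ring that holds one nitrogen. A methoxymethyl group sits on the ring carbon next but one to N2. In partner B, C4 carries Br8 and stands next to a carbon-carbon double bond. What has to change? N2-C4 forms and C4-Br8 breaks.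

How high should the climb be? The forecaster reasoned that C4 would be open to attack, being a primary carbon. The forecaster argued that the neighbouring double bond would ease the partial positive charge at C4 and would bring the barrier down. Would the methoxymethyl group matter? The forecaster judged it too remote from N2 to matter, and it expected a nitrogen like that of an ordinary pyridine. The forecaster assumed that a polar medium would also ease the charge-separated transition state. The forecaster inferred a single figure for the barrier from these points.

What should the saddle point look like? The forecaster expected C4-Br8 to be clearly stretched and N2-C4 to be still short of its final length. It judged both changes to be intermediate, and it concluded that the transition state would be central.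

Now you turn to the calculation. Energies are given in electronic energy at B3LYP-D3(BJ)/def2-TZVP//B3LYP-D3(BJ)/ma-def2-SVP (with p functions on hydrogen) in a conductor-like polarizable continuum model of acetonitrile, unless something else is named, and a barrier is counted from the separated molecules; the geometries were optimised in that medium too. The path has a single stage.

How high is the climb? A first figure is a barrier in electronic energy above the separated molecules at B3LYP-D3(BJ)/ma-def2-SVP (with p functions on hydrogen) in a conductor-like polarizable continuum model of acetonitrile that comes to 4.8 kcal/mol. The reference figure is a barrier in electronic energy above the separated molecules at B3LYP-D3(BJ)/def2-TZVP//B3LYP-D3(BJ)/ma-def2-SVP (with p functions on hydrogen) in a conductor-like polarizable continuum model of acetonitrile that comes to 6.1 kcal/mol. The blind forecast of 19.0 kcal/mol for the barrier in electronic energy above the separated molecules at B3LYP-D3(BJ)/def2-TZVP//B3LYP-D3(BJ)/ma-def2-SVP (with p functions on hydrogen) in a conductor-like polarizable continuum model of acetonitrile was 12.9 kcal/mol too high.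

What lies at the other end of the step? The step closes with a -18.3 kcal/mol reaction energy in electronic energy between the separate, relaxed molecules of the two sides at B3LYP-D3(BJ)/def2-TZVP//B3LYP-D3(BJ)/ma-def2-SVP (with p functions on hydrogen) in a conductor-like polarizable continuum model of acetonitrile.

Which partner pays for the shape of the saddle point? The electronic distortion energy of partner B at B3LYP-D3(BJ)/ma-def2-SVP (with p functions on hydrogen) in a conductor-like polarizable continuum model of acetonitrile, 10.5 kcal/mol, is larger than that of partner A, 0.2 kcal/mol. Next comes an electronic interaction energy of -5.8 kcal/mol between the two distorted partners at the transition state at B3LYP-D3(BJ)/ma-def2-SVP (with p functions on hydrogen) in a conductor-like polarizable continuum model of acetonitrile. And the frontier orbitals? Pairing the occupied orbital of one partner with the empty orbital of the other, you meet a gap of 6.0 eV from the HOMO of partner A to the LUMO of partner B at B3LYP-D3(BJ)/ma-def2-SVP (with p functions on hydrogen), and the reverse pairing brings a gap of 5.8 eV from the HOMO of partner B to the LUMO of partner A at B3LYP-D3(BJ)/ma-def2-SVP (with p functions on hydrogen).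

Now take the geometry, bond by bond. For the bond that breaks, the path runs from C4-Br8 at 2.03 Å at the reactant end of the path to C4-Br8 at 2.57 Å at the transition state. The forecast of 2.45 Å for C4-Br8 was 0.12 Å too short, which counts as a hit. And the bond that forms? The optimised structure has N2-C4 at 2.41 Å. The forecast of 2.15 Å for N2-C4 was 0.26 Å too short. The other end of that bond's journey is N2-C4 at 1.50 Å at the product end of the path. The line of attack is given by an angle N2-C4-Br8 of 160° at the transition state.

Turn from lengths to bonding. Bond orders are Wiberg bond orders in the IAO basis and charges are IAO charges, at B3LYP-D3(BJ)/ma-def2-SVP (with p functions on hydrogen). Where has the charge gone at the saddle point? Partner A has given up 0.16 e of charge at the transition state, and partner B has taken up 0.16 e of charge at the transition state. On the atom that leaves, you follow Br8 with a charge of -0.18 e at the reactant end of the path through to Br8 with a charge of -0.65 e at the transition state.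

How far have the bonds come? The calculation has an N2-C4 bond order of 0.18 and a C4-Br8 bond order of 0.41. N2-C4 stands at 20% of its change in bond order, and C4-Br8 stands at 55% of its change in bond order. The two forming and breaking bonds have made 37% of their change in bond order on average. At the transition state, C4-Br8 is further along than N2-C4. As to the look of the saddle point, the blind forecast that the transition state would be central does not hold: the saddle point is early.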